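Let us put the two reactants on the board, `O[CH:9]=[O:7]` and `C[CH:5]([OH:6])[CH:4](C)C`, and beside them the products `C[CH:5]=[O:6]` and `C[CH:4](C)[CH:9](O)[OH:7]`. The forecaster thought at once of a group transfer around a ring of six atoms, C9, O7, H6, O6, C5 and C4. Reading the drawings ourselves, we have four bonds to follow. C9-C4 forms and O7-H6 forms. C4-C5 breaks and H6-O6 breaks. In the alcohol, C4 carries two methyl groups and is bonded to C5, which bears the hydroxyl group. In the acid, C9 bears a hydroxyl group of its own next to O7.

Now the reasoning from the structures alone. The forecaster reasoned that C4 is a saturated alkyl carbon with nothing beside it to support it while it is partly bonded to both C5 and C9. It expected the handing over of such a carbon between two carbons to be very costly. The forecaster judged the acid carbonyl to be a poor place for C4 to attach. It also thought that the branching at C4 would add to the cost. From these points the forecaster concluded that the barrier should be very high.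

On geometry, the forecaster argued that the carbon transfer would be the hard event and the move of H6 between the two oxygens the easy one. It expected O7 to pull H6 over, so that O7-H6 should be close to a finished bond at the saddle point. The forming C9-C4 contact was expected to be long still. The forecaster assumed an energy cost for the step and a well transferred H6, and it judged on those two grounds that the transition state would be late.

The energies are electronic energies at B3LYP-D3/TZVP in the gas phase, each side as the set optimised it, each molecule on its own: the energies and the saddle point come from the RGD1 data set, which assigned the saddle point to this reaction with a trained classifier and reports no path followed from it at a DFT level. Ours are the bond orders (Wiberg, IAO basis) and the IAO charges, at B3LYP-D3(BJ)/def2-SVP on the set's geometries.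

We take the geometry of the ring before anything else, and the carbon-carbon contact comes up at once. The optimised saddle point has C9-C4 at 2.18 Å at the transition state, and the forecast of 2.15 Å for C9-C4 is 0.03 Å shorter than the calculated value and counts as a hit. The bond that C4 gives up stands beside it: we find C4-C5 at 2.37 Å.

Next we look at H6 between its two oxygens. The saddle point shows O7-H6 at 1.34 Å and H6-O6 at 1.09 Å. The forecast of 1.10 Å for O7-H6 is 0.24 Å shorter than the calculated value.

The bond orders speak to the same two pairs. For the forming pair, the bond order of O7-H6 at the transition state, 0.31, is smaller than that of C9-C4, 0.42. For the breaking pair, the bond order of H6-O6 at the transition state, 0.55, is larger than that of C4-C5, 0.34. The two carbon-oxygen bonds of the ring come with C5-O6 with a bond order of 1.38 at the transition state and C9-O7 with a bond order of 1.41.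

How far has each bond come? On the two forming bonds: C9-C4 has made 44% of its change in bond order, and O7-H6 has made 36% of its change in bond order. On the two breaking bonds: C4-C5 has made 64% of its change in bond order, and H6-O6 has made 36% of its change in bond order. C4-C5 is further along than O7-H6 at the transition state. Over the whole ring, the four forming and breaking bonds have made 45% of their change in bond order on average at the transition state, and we also have a synchronicity of 0.86 at the transition state. As to where the saddle point lies between the two sides, the blind forecast that the transition state would be late does not hold: the saddle point is central.

That leaves the energies. Between reactants and products the calculation gives a reaction energy of 5.7 kcal/mol. For the way back we have a reverse barrier of 60.6 kcal/mol above the separate products. In the forward direction the computed climb is a 66.3 kcal/mol barrier above the separate reactants, and the blind forecast of 85.0 kcal/mol for the barrier lies 18.7 kcal/mol over the calculated value. A second calculation, at the more reliable ωB97M-V/def2-TZVP//B3LYP-D3(BJ)/def2-SVP and with each molecule at its lowest located minimum, gives this step a forward barrier of 77.2 kcal/mol and a reaction energy of +11.5 kcal/mol.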